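Take the reaction as it is drawn, and start with the groups that sit on and next to the reacting atoms: `CS/[CH:4]=[CH:1]/[C:6](C)=[CH2:5].N#C[C:9]#[CH:3]>>CS[C@@H:4]1[CH:1]=[C:6](C)[CH2:5][CH:3]=[C:9]1C#N`.

The step drawn here, read from left to right, is a Diels-Alder reaction with an alkyne as the dienophile.

Which molecule is the diene? It is the one with the sulfur atom: a chain of four carbons running C4, C1, C6, C5, with a double bond at each end of the chain. A methylthio group sits on C4, which also bears one hydrogen. The other end of the chain, C5, is a methylene end with two hydrogens. A methyl group sits on C6, the inner carbon next to C5, and C1, the other inner carbon, bears one hydrogen.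

And the dienophile? It is the small molecule with the nitrogen atom. Its triple bond joins C3 and C9; a cyano group sits on C9, and C3 bears one hydrogen. You can see that the two ends of the alkyne differ, and so do the two ends of the diene.

Which bonds change? Two bonds form, both between carbon atoms. C5-C3 is a new bond from the methylene end of the diene to the hydrogen-bearing carbon of the alkyne. C4-C9 is a new bond from the carbon with the methylthio group to the carbon with the cyano group.

What becomes of the old bonds? C1-C4 drops to a single bond, and C5-C6 drops to a single bond. C6-C1 rises to a double bond. C3-C9 goes from a triple bond to a double bond.

What is new in the product, `CS[C@@H:4]1[CH:1]=[C:6](C)[CH2:5][CH:3]=[C:9]1C#N`? It has a six-membered ring of carbon atoms, and C4 now bears the methylthio group and its hydrogen as a stereocentre.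

B3LYP-D3(BJ)/def2-SVP, gas phase, for energies, geometries and harmonic frequencies alike; in this class two molecules meet at the saddle point, and both barriers count from the separated molecules.

Added here is the change in zero-point energy, the energy that a molecule's vibrations keep even at absolute zero.

A correction of +1.0 kcal/mol leads from 7.2 kcal/mol in electronic energy to 8.2 kcal/mol with zero-point energy.

78 reactions counted for the class: a median correction of +1.0 kcal/mol, four in five between +0.6 kcal/mol and +1.2 kcal/mol.

For a further reaction of the class: its electronic barrier plus 1.0 kcal/mol, margin 0.4 kcal/mol: enough in at least four of five counted reactions.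

7.2 kcal/mol plus 1.0 kcal/mol makes 8.2 kcal/mol; computed: 8.2 kcal/mol; the gap, 0.0 kcal/mol, lies inside the margin. This step's electronic barrier is better taken from ωB97M-V/def2-TZVP, which on the same geometries gives 16.7 kcal/mol.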